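`CC(C)(C)[C:6]1=[CH:2][C@H:7]2[N:3]=[N:4][C@:1]1(C)[N:11]=[N:5]2>>CC(C)(C)[c:6]1[c:1](C)[n:4][n:3][cH:7][cH:2]1.[N:5]#[N:11]`

`C[C@@:1]12C(C3CC3)=[CH:2][C@@H:7]([N:3]=[N:4]1)[N:5]=[N:11]2>>C[c:1]1c(C2CC2)[cH:2][cH:7][n:3][n:4]1.[N:5]#[N:11]`

One class holds both reactions shown: taken from left to right as drawn, either one is a retro-Diels-Alder loss of dinitrogen from the bicyclic adduct of an azine and an alkyne.

The single change between the two structures is the group on C6: a tert-butyl group in the tert-butyl member, a cyclopropyl group in the cyclopropyl member. On the left-hand side of each reaction stands one bicyclic molecule, with C1 and C7 as bridgeheads and three two-atom bridges between them: C6 and C2, N3 and N4, N5 and N11. On the right-hand side stand two molecules: a pyridazine, whose six-membered ring consists of C1, C6, C2, C7, N3 and N4, and dinitrogen, made up of N5 and N11. In both members, C1-N11 and N5-C7 break. Every bond of the right-hand side joins atoms that are already bonded on the left-hand side. N5-N11 rises to a triple bond, and C1-N4, C1-C6, C7-N3 and C7-C2 gain double-bond character in the ring of the right-hand side, while C2-C6 and N3-N4 go from double to aromatic. The changed group sits on C6 on both sides. Neither breaking bond ends at C6. On the left-hand side, C6 is next to C1, one end of C1-N11, and C2 stands between C6 and C7, one end of N5-C7. On the right-hand side, C6 is the ring atom next to C1.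

Neither the kind of energy nor the level changes: each number is an electronic reaction energy at B3LYP-D3(BJ)/def2-SVP; a difference of 1.0 kcal/mol or less is too close to call; above that, the lower reaction energy is the more negative or less positive one; either member's reaction energy is a difference between the separate, relaxed molecules of the two sides: right-hand side less left-hand side; reactants and products keep their gas-phase structures, and the solvent model is applied to these in a single-point calculation.

Taken in the gas phase, the reaction energy is -57.8 kcal/mol in the tert-butyl member's case and -59.1 kcal/mol in the cyclopropyl member's: the cyclopropyl member is lower in reaction energy by 1.3 kcal/mol.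

For the reaction energy in a conductor-like polarizable continuum model of acetonitrile the calculation returns -59.6 kcal/mol for the tert-butyl member and -61.1 kcal/mol for the cyclopropyl member: a difference of 1.5 kcal/mol, and the cyclopropyl member lies lower.

The difference, the cyclopropyl member's reaction energy less the tert-butyl member's, is what a formal exchange would cost or give: the cyclopropyl member's reaction forwards together with the tert-butyl member's backwards.

From the gas phase to the conductor-like model of acetonitrile, -1.8 kcal/mol is the shift of the tert-butyl member's reaction energy and -2.0 kcal/mol that of the cyclopropyl member's; the difference between the two changes by 0.2 kcal/mol, from -1.3 kcal/mol to -1.5 kcal/mol.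

Within the class (53 counted pairs from 42 reactions), the median shift of a reaction energy is 1.8 kcal/mol in size, the median change of a difference 0.3 kcal/mol; eight in ten differences change by 0.5 kcal/mol or less; for the 30 pairs that can be ranked in the gas phase, the ranking in the conductor-like model of acetonitrile is the same in 28, reversed in none and too close to call in 2; this pair is one of the pairs counted for the class.

For one more pair from the class, the difference in the gas phase serves as the estimate in the conductor-like model of acetonitrile, to within 0.5 kcal/mol eight times out of ten; the ranking is kept in 28 of 30 ranked pairs; a difference changes by 0.3 kcal/mol in the median, a reaction energy on its own shifts by 1.8 kcal/mol: at least twice as much; the counts compare one setting with the other and give no verdict on the continuum model.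

For this pair the rule is off by 0.2 kcal/mol, a miss within the 0.5 kcal/mol that covers eight pairs in ten; the cyclopropyl member stays the lower member, in the gas phase and in the conductor-like model of acetonitrile.

How often such an estimate holds was counted on some computed cases of the class; for further cases it may hold less often.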